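Name with me the bonds that change in `CCCc1c(C/C=C(\C)C/C=C/[C@H](C)[OH:3])[nH]c(=O)c(C)c1O.Cn1cc[n+:8]([C:6](C)=O)c1.CC(=O)[O-:4]>>CCCc1c(C/C=C(\C)C/C=C/[C@H](C)[O:3][C:6](C)=O)[nH]c(=O)c(C)c1O.CC(=O)[OH:4].Cn1cc[n:8]c1`: O3-C6 and H3-O4 form, C6-N8 and O3-H3 break. As drawn, the step is an acyl transfer from an acyl imidazolium ion to an alcohol, with a carboxylate taking the proton.

What sits on the reacting atoms? In the substrate, O3 is an alcohol oxygen carrying H3, and the carbon bonded to O3 bears a methyl group and one end of a carbon-carbon double bond. The rest of that chain runs to a six-membered ring, which holds a ring nitrogen and carries a carbonyl group, a hydroxyl group, a methyl group and a propyl group. Now look at the acetyl methylimidazolium. C6 is a carbonyl carbon with a methyl group on it, and its remaining bond goes to N8. The five-membered ring of that ion has a formal positive charge and a methyl group on its other nitrogen. The acetate brings O4, an oxygen with a formal negative charge.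

And the products? You find O3 inside an ester group, the former H3 on O4 in acetic acid, and N8 as a neutral ring nitrogen.

Now the questions for the transition state. How close are O3 and C6 there? Where does H3 stand between O3 and O4? How much of the contact between C6 and N8 remains? Take the bonds that exist in the reactants: the computation finds C6-N8 at 1.46 Å at the path's start and O3-H3 at 0.99 Å at the path's start. Against those stand lengths of 1.98 Å for O3-C6 and 1.26 Å for H3-O4 and 1.50 Å for C6-N8 and 1.16 Å for O3-H3 in the transition state. For comparison, the finished bonds measure O3-C6 at 1.37 Å at the product end of the path and H3-O4 at 0.98 Å at the path's product end.

What about the bonding itself? Here Wiberg bond orders are those of GFN2-xTB. Around C6 you find a bond order of 0.31 for O3-C6 at the saddle and a bond order of 0.85 for C6-N8. Around H3 you find a bond order of 0.36 for H3-O4 and a bond order of 0.47 for O3-H3.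

What is the barrier? Here the zero is the reactant-side minimum, with gas-phase electronic energy; in that minimum the molecules lie together as a single complex. OrbMol v2 (a neural network potential) gave both energies and geometries. The potential was built to copy ωB97M-V with def2-TZVPD. A small network trained on related steps at the potential's target DFT level corrected the electronic energies. This step carries a barrier that comes to 9.1 kcal/mol. Only one starting arrangement and conformer of the partners was followed.

And where does the step finish? The computation returns a -18.0 kcal/mol reaction energy between the two end minima, where the products remain together as one complex. Zero-point energy is not part of the electronic energies, while a hydrogen moves in this step. At the end of this path the imidazole has left the carbon; a shallow tetrahedral adduct on the way is not ruled out at the reference level.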